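`Fc1ccccc1[C:5]#[N+:1][S-:6].C1CC1[C:4]#[CH:3]>>Fc1ccccc1-[c:5]1[n:1][s:6][c:4](C2CC2)[cH:3]1`

`Fc1ccccc1[C:5]#[N+:1][S-:6].COC[C:4]#[CH:3]>>COC[c:4]1[s:6][n:1][c:5](-c2ccccc2F)[cH:3]1`

The two reactions drawn here belong to one class: read from left to right, each is a 1,3-dipolar cycloaddition of a nitrile sulfide to an alkyne.

What stays the same in the cyclopropyl member and the methoxymethyl member is the nitrile sulfide, `Fc1ccccc1[C:5]#[N+:1][S-:6]`. It is a chain of C5, N1 and S6. C5 carries a benzene ring with a fluorine on the ring carbon next to the point of attachment, and C5 is triple-bonded to N1. N1 bears a formal plus charge and S6 a formal minus charge. The partner in each member is a terminal alkyne with a triple bond between C3 and C4, and C3 carries a hydrogen. The cyclopropyl member uses `C1CC1[C:4]#[CH:3]`, the methoxymethyl member `COC[C:4]#[CH:3]`.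

In both members two bonds form: C5-C3 and S6-C4. No bond is drawn as breaking. C5-N1 drops to a double bond, and C3-C4 drops to a double bond.

The one group that is changed stands on C4, an atom that gains a bond. In the cyclopropyl member it is a three-membered carbon ring joined through one of its ring carbons. In the methoxymethyl member it is a methylene carbon bearing an oxygen that carries a methyl group.

Each product holds a five-membered ring of one sulfur, one nitrogen and three carbons. The fluorophenyl group stays on C5 and the hydrogen on C3, which gives `Fc1ccccc1-c1cc(C2CC2)sn1` for the cyclopropyl member and `COCc1cc(-c2ccccc2F)ns1` for the methoxymethyl member.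

One set of geometries, from B3LYP-D3(BJ)/def2-SVP, serves both kinds of energy, and the harmonic frequencies come from there too; gaps of 1.0 kcal/mol or less are left uncalled; either member's barrier starts from the separated molecules; all barriers here come from one level, B3LYP-D3(BJ)/def2-SVP, in the gas phase; the zero-point-corrected energy is the electronic energy plus the zero-point energy of the harmonic vibrations.

The cyclopropyl member comes to a barrier of 7.5 kcal/mol in electronic energy, the methoxymethyl member to one of 5.5 kcal/mol; the methoxymethyl member's is the lower by 2.0 kcal/mol.

The barriers in the zero-point-corrected energy are 7.9 kcal/mol for the cyclopropyl member and 5.9 kcal/mol for the methoxymethyl member; between the two lies a gap of 2.0 kcal/mol, the methoxymethyl member being the lower.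

Between electronic energy and the zero-point-corrected energy the two barriers move by +0.4 kcal/mol (the cyclopropyl member) and +0.4 kcal/mol (the methoxymethyl member); the gap, the methoxymethyl member's barrier less the cyclopropyl member's, stays at -2.0 kcal/mol: unchanged to the tenth.

For the 312 pairs counted in this class, which 247 reactions make up, by size, the median move is 0.4 kcal/mol for a barrier and 0.1 kcal/mol for a gap, and eight gaps of ten move by 0.3 kcal/mol or less; of the 99 pairs whose gap is called in electronic energy, the order in the zero-point-corrected energy is the same in 96, the reverse in none and too close to call in 3; the count takes in this pair too.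

Turning to a further pair of the class, the estimate of the gap in the zero-point-corrected energy is the gap in electronic energy, to within 0.3 kcal/mol in eight cases of ten; a barrier by itself moves by 0.4 kcal/mol in the median, at least twice as far as a gap (0.1 kcal/mol); how true the harmonic treatment is lies outside these numbers.

This pair's gap moves by 0.0 kcal/mol, within the allowance of 0.3 kcal/mol; and the order stands: the lower barrier is the methoxymethyl member's in electronic energy and in the zero-point-corrected energy.

How often such an estimate holds was counted on some computed cases of the class; for further cases it may hold less often.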